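Look at the structure with me before any number comes in. The reactant is `C/C=N\C(O)NC`, and with its labels it reads `CNC(O)/[N:6]=[CH:1]\C`. C1 is doubly bonded to N6. On C1 you find a methyl group and the hydrogen H1. On N6 you find a carbon that bears a hydroxyl group and a methylamino group. Now the product, `CNC(O)/[NH+:6]=[C-:1]\C`. What has moved? Only H1. C1-H1 breaks and N6-H1 forms, and as drawn C1 ends with a formal negative charge and N6 with a formal positive one. C1 and N6 are direct neighbours, so at the transition state the reacting atoms C1, N6 and H1 form a ring of three atoms.

What would you say with nothing but these drawings at hand? A forecaster who saw only the structures reasoned that one bridging hydrogen couples the breaking and the making mechanically. It therefore expected that neither bond would run clear of the other. It also expected a path in one stage with one transition state. The forecaster judged the product to be high in energy, so it expected the transition state to lie toward the product side. The forecaster argued that a shift between neighbouring atoms should carry a very large barrier when no acid or base relays the proton.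

Now walk along the computed path. Two conventions come in here: energies are given in electronic energy at B3LYP-D3(BJ)/def2-SVP in the gas phase, unless something else is named, and a barrier is counted from the minimum at the reactant end of the path, and bond orders are Wiberg bond orders in the IAO basis.

Where does H1 stand near the start of the stretch? Keep your eye on its two distances, one to the carbon and one to the nitrogen: 21% into the stretch of the path in which the bonds change, the electronic energy at B3LYP-D3(BJ)/def2-SVP in the gas phase stands at 68.0 kcal/mol above the minimum at the reactant end of the path; N6-H1 is 1.38 Å long (bond order 0.14), C1-H1 is 1.20 Å long (0.75).

Next, go to the far side of the summit and ask the same thing of the same two distances. There, 80% into that stretch the energy stands at 72.1 kcal/mol; N6-H1 is 1.08 Å long (bond order 0.72), C1-H1 is 1.49 Å long (0.14).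

How high is the summit between these two points? For the climb the calculation finds an 80.9 kcal/mol barrier in electronic energy above the minimum at the reactant end of the path at B3LYP-D3(BJ)/def2-SVP in the gas phase. A second level on the same geometries yields an 80.3 kcal/mol barrier in electronic energy above the minimum at the reactant end of the path at ωB97M-V/def2-TZVP//B3LYP-D3(BJ)/def2-SVP in the gas phase. On the height, the blind forecast of 75.0 kcal/mol for the barrier in electronic energy above the minimum at the reactant end of the path at B3LYP-D3(BJ)/def2-SVP in the gas phase lies 5.9 kcal/mol under the calculated value.

And where along the stretch is that summit? The transition state lies at 52% of the stretch of the path in which the bonds change. As for its position, the blind forecast that the transition state would be late does not hold: judged by how far the bond changes have come, the transition state is central.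

Do the two bonds to H1 change as one? For each bond you can ask where its change is at the midpoint. C1-H1 reaches half of its change at 47% of the stretch of the path in which the bonds change. N6-H1 reaches half of its change at 52% of that stretch. Concerning the sequence, the blind forecast that the two bonds would change together along the path is left without a verdict here.

That leaves the shape of the path as a whole. The forecast that the path would run in one stage holds: the path has a single stage.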